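In `C[CH:3]=[C:5]=O.Clc1ccccc1[CH:8]=[O:2]>>C[C@@H:3]1[C:5](=O)[O:2][C@H:8]1c1ccccc1Cl`, a methyl group and a hydrogen sit on C3, while C8 bears a hydrogen and a benzene ring with chlorine on the ring carbon next to the point of attachment. As drawn, from left to right, this step is a [2+2] cycloaddition of a ketene with a carbonyl compound to a beta-lactone.

The left side holds two molecules. The first, `C[CH:3]=[C:5]=O`, is the ketene: C3 is double-bonded to C5, and C5 also carries a double bond to an oxygen that has no label. The second, `Clc1ccccc1[CH:8]=[O:2]`, is an aldehyde, with C8 double-bonded to O2. The right side holds one molecule, the beta-lactone `C[C@@H:3]1[C:5](=O)[O:2][C@H:8]1c1ccccc1Cl`, whose ring has four atoms. Two bonds are new on the product side: C3-C8 forms between the methyl-bearing carbon of the ketene and the aldehyde carbon, and C5-O2 forms between the central ketene carbon and the aldehyde oxygen. The drawing shows no bond gone entirely: C3-C5 drops to a single bond, and C8-O2 drops to a single bond. C5 is now the carbonyl carbon of a cyclic ester. C3 and C8 each carry four different substituents, and the drawing fixes the configuration at both.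

One set of geometries, optimised at B3LYP-D3(BJ)/def2-SVP, serves both levels; a reaction energy is the difference between the separate, relaxed molecules of the two sides; the comparison is of electronic energies in the gas phase. From B3LYP-D3(BJ)/def2-SVP to B3LYP-D3(BJ)/def2-TZVP this step's reaction energy goes from -32.9 kcal/mol to -27.0 kcal/mol: a shift of +5.9 kcal/mol. In this class, with 383 steps counted, shifts run from +5.4 kcal/mol to +7.4 kcal/mol in eight cases of ten, with a median of +6.3 kcal/mol; among those counted, this step lies inside that span. For a further step in this class, the class's rule gives that step's reaction energy at B3LYP-D3(BJ)/def2-TZVP as the one at B3LYP-D3(BJ)/def2-SVP plus 6.3 kcal/mol, give or take 1.1 kcal/mol (how far that span reaches from its median); the margin tells how well the one level can stand in for the other in this class, not how accurate either is. This step by the rule: -32.9 kcal/mol plus 6.3 kcal/mol comes to -26.6 kcal/mol; at B3LYP-D3(BJ)/def2-TZVP the calculation gives -27.0 kcal/mol; the two values lie 0.4 kcal/mol apart, inside the margin. B3LYP-D3(BJ)/def2-TZVP puts this step's reaction energy too high: on the same geometries ωB97M-V/def2-TZVP gives -34.6 kcal/mol.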